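Take nothing on trust; begin with what is drawn. `C/[C:1](N)=[CH:8]\[CH:14]=[CH:10]\O>>C[C@:1]1(N)[C@H:10](O)[CH:14]=[CH:8]1` is the first reaction, and `[H]/[N:12]=[N:7]\[N:9]=[CH2:6].[CH2:4]=[CH2:11]>>[H]/[N:12]=[N+:7]1\[N-:9][CH2:6][CH2:4][CH2:11]1` is the second reaction. Each drawing can be checked atom by atom.

The first reaction takes in one molecule alone, `C/[C:1](N)=[CH:8]\[CH:14]=[CH:10]\O`. It is a chain of four carbon atoms, C1, C8, C14 and C10, with two double bonds drawn in it and a single bond between them. C1 bears a methyl group and an amino group. C10, at the other end of the chain, bears a hydroxyl group. C8 and C14 carry one hydrogen each.

Go through the bonds one at a time. C1-C10 forms, and it joins the two ends of the chain. C1-C8 drops to a single bond. C10-C14 drops to a single bond as well. C8-C14 rises to a double bond. One bond forms and none breaks as drawn. At the transition state the reacting atoms form a ring of four atoms. The product, `C[C@:1]1(N)[C@H:10](O)[CH:14]=[CH:8]1`, is a ring of four carbon atoms with one double bond in it. The methyl, amino and hydroxyl groups are all still there, each on the carbon that bore it, and every hydrogen stays on its atom. New at the end are the ring and two stereocentres, C1 and C10, which the open chain did not have.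

All barriers here stand at ωB97M-V/def2-TZVP on geometries from B3LYP-D3(BJ)/def2-SVP in the gas phase; the first reaction's barriers are counted from the minimum at the reactant end of the path, the second's from the separated molecules. Zero-point and thermal terms come from a frequency calculation at B3LYP-D3(BJ)/def2-SVP, at 298.15 K. From electronic energy to free energy, the first reaction's barrier in kcal/mol reads 35.0 (electronic energy), 34.0 (zero-point energy added), 33.5 (enthalpy), 35.0 (free energy, harmonic, 1 atm), 34.8 (free energy, low modes after Grimme, 1 M).

The second reaction takes two molecules. `[H]/[N:12]=[N:7]\[N:9]=[CH2:6]` is a chain of four heavy atoms, N12, N7, N9 and C6. It has a nitrogen-nitrogen double bond at one end, with a hydrogen on N12, and a carbon-nitrogen double bond at the other end, which ends in the methylene group C6. A single bond is drawn from N7 to N9 in the middle. `[CH2:4]=[CH2:11]` is ethene: two methylene groups, C4 and C11, joined by a double bond. Neither molecule bears a methyl, amino or hydroxyl group.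

Two bonds form. N7-C11 forms at the inner nitrogen, and C6-C4 forms at the methylene end. C11-C4 drops to a single bond, and C6-N9 drops to a single bond. No bond breaks as drawn, and every hydrogen stays on the atom that bore it. At the transition state five of the six labelled atoms form a ring. The product, `[H]/[N:12]=[N+:7]1\[N-:9][CH2:6][CH2:4][CH2:11]1`, is a ring of five atoms, N7, N9, C6, C4 and C11. N12 and its hydrogen stay outside the ring, still joined to N7 by a drawn double bond. The drawing also puts formal charges where there were none: plus on N7, which now has a bond to C11, and minus on N9.

For the second reaction, in kcal/mol: 24.1 in electronic energy, 26.6 with zero-point energy, 25.3 as an enthalpy, 37.5 as a free energy (harmonic, 1 atm), 35.6 as a free energy (low modes after Grimme, 1 M). At 298.15 K a move of the standard state from 1 atm to 1 M takes 1.9 kcal/mol (RT ln 24.46) off a free-energy barrier where two molecules become one saddle point, as in the second reaction; where one species goes in, as in the first reaction, it changes nothing. What is left of the last step once the standard state is set aside, about -0.2 in the first reaction and about -0.1 kcal/mol in the second, is the low modes' treatment after Grimme.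

Set the drawings side by side. Both reactions close a ring, both turn double bonds into single bonds, and in both every atom that goes in is found again in a single product. The rings differ in size as drawn, four atoms against five. The ring of the first reaction is all carbon; the ring of the second reaction holds two nitrogen atoms. The first reaction makes one new bond, the second reaction two. The first reaction's product is drawn free of formal charges; the second reaction's product is drawn with a pair of them. The first reaction carries three substituents along, the second reaction nothing but hydrogen. The two drawings part in many places, and a sceptic keeps every one of them in view.

As to what goes in and which atoms take part, two molecules go into the second reaction, one into the first reaction; in neither is a hydrogen among the atoms whose bonds form or break. For the four-ring closure and the five-ring addition, the first reaction's barrier is the higher by 10.9 kcal/mol in electronic energy; in free energy (low modes after Grimme, 1 M) no more than 1.0 kcal/mol lies between the two. Counting molecules again, one against two, going from enthalpy to free energy (harmonic, 1 atm) moves the second reaction's barrier by +12.2 and the first reaction's by +1.5 kcal/mol: the second reaction's step is the higher by 10.7 kcal/mol. One molecule is still one structure at its saddle point: The first reaction's step from enthalpy to free energy (harmonic, 1 atm), +1.5 kcal/mol, by its parts: 0.0 from translation, +0.2 from rotation, +1.3 kcal/mol from vibrations. Where N7-C11 and C6-C4 form, two molecules are one structure at the saddle point: The second reaction: translation +10.3, rotation +3.6, vibrations -1.7 kcal/mol: together the step of +12.2 kcal/mol from enthalpy to free energy (harmonic, 1 atm). Side by side, of the two steps from enthalpy to free energy, the motion of whole molecules (translation and rotation) gives +13.9 in the second reaction and +0.2 kcal/mol in the first reaction: in the second reaction the vibrations give back a part of what the lost motion costs. Checked against other pairs with one molecule on one side and two on the other, the step from enthalpy to free energy is the higher for the reaction from two molecules, as in 100 of 100 pairs of this kind. Where two molecules must meet, the saddle point has less freedom of motion than the separate molecules; the entropy lost, times the temperature, adds to the free-energy barrier. Last, for the ring closure of the chain and the addition to ethene, adding zero-point energy moves the first reaction's barrier by -1.0 and the second reaction's by +2.5 kcal/mol: the first reaction's step is the lower by 3.5 kcal/mol.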